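`CC(C)(C)[S@:7](=[O:8])[S:2][CH2:9]c1ccoc1`

Notes on this one, for later. Start with the drawing. S7 carries a tert-butyl group and the oxygen O8, and it is bonded to S2. S2 is bonded to C9, a methylene carbon that bears H9 and a furan ring.

The step as drawn: `CC(C)(C)[S@:7](=[O:8])[S:2][CH2:9]c1ccoc1>>CC(C)(C)[S:7][OH:8].c1cc([CH:9]=[S:2])co1`.

As drawn, from left to right, this step is a syn elimination of a thiosulfinate over five centres, giving a thiocarbonyl compound and a sulfenic acid.

Read the changes off the two sides. H9 moves from C9 to O8, so the H9-O8 bond forms. The H9-C9 bond breaks, and so does the S2-S7 bond. C9-S2 rises to a double bond. S7-O8 drops to a single bond. The reacting atoms O8, S7, S2, C9 and H9 form a ring of five atoms at the transition state.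

What would one guess from the structures alone? The forecaster reasoned that a sulfur-sulfur bond would be weak and already polarised by the sulfinyl oxygen. It thought that the furan ring would stabilise C9 as H9 leaves. The forecaster concluded that the step should be easier than the elimination of a simple alkyl sulfoxide. For the energy balance, one would expect a carbon-hydrogen bond and a weak sulfur-sulfur bond to be traded for two weak new bonds. The forecaster concluded that conjugation with the ring would help, but that the step should still end uphill.

Now the numbers. For what comes next, unless something else is named, an energy here is an electronic energy at ωB97M-V/def2-TZVP on geometries from B3LYP-D3(BJ)/def2-SVP in the gas phase and a barrier is counted from the reactant at its lowest located minimum.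

How high is the saddle point? The calculation finds a barrier that comes to 27.0 kcal/mol above the reactant at its lowest located minimum, in electronic energy at ωB97M-V/def2-TZVP//B3LYP-D3(BJ)/def2-SVP in the gas phase.

The blind forecast of 29.0 kcal/mol for the barrier in electronic energy above the reactant at its lowest located minimum at ωB97M-V/def2-TZVP//B3LYP-D3(BJ)/def2-SVP in the gas phase proved 2.0 kcal/mol too high, which counts as a hit.

The same saddle point can carry other numbers. Level after level on the same structures (the saddle point and the minima on both sides, from B3LYP-D3(BJ)/def2-SVP), the barrier in electronic energy above the reactant at its lowest located minimum in the gas phase reads 16.0 kcal/mol at B3LYP-D3(BJ)/def2-SVP, 25.2 kcal/mol at M06-2X/def2-TZVP, 23.1 kcal/mol at PBE0-D3(BJ)/def2-TZVP, 18.9 kcal/mol at ωB97X-D/def2-SVP and 27.0 kcal/mol at ωB97M-V/def2-TZVP.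

I note the shifts one at a time, all measured from the level of the geometries. First, going from B3LYP-D3(BJ)/def2-SVP to ωB97X-D/def2-SVP//B3LYP-D3(BJ)/def2-SVP, in electronic energy in the gas phase, raises the barrier, counted from the reactant at its lowest located minimum, by 2.9 kcal/mol. Then, going from B3LYP-D3(BJ)/def2-SVP to PBE0-D3(BJ)/def2-TZVP//B3LYP-D3(BJ)/def2-SVP, in electronic energy in the gas phase, raises the barrier, counted from the reactant at its lowest located minimum, by 7.1 kcal/mol. Third, going from B3LYP-D3(BJ)/def2-SVP to M06-2X/def2-TZVP//B3LYP-D3(BJ)/def2-SVP, in electronic energy in the gas phase, raises the barrier, counted from the reactant at its lowest located minimum, by 9.2 kcal/mol.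

Where does the step lead?

The path closes with a 13.5 kcal/mol reaction energy between the minima at the two ends of the path, in electronic energy at ωB97M-V/def2-TZVP//B3LYP-D3(BJ)/def2-SVP in the gas phase.

The geometry's own level gives a 3.1 kcal/mol reaction energy between the minima at the two ends of the path, in electronic energy at B3LYP-D3(BJ)/def2-SVP in the gas phase.

The products, once apart, show a 17.8 kcal/mol reaction energy between the separate, relaxed molecules of the two sides, in electronic energy at ωB97M-V/def2-TZVP//B3LYP-D3(BJ)/def2-SVP in the gas phase.

The blind forecast of 15.0 kcal/mol for the reaction energy in electronic energy between the separate, relaxed molecules of the two sides at ωB97M-V/def2-TZVP//B3LYP-D3(BJ)/def2-SVP in the gas phase proved 2.8 kcal/mol too low.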